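`CC(C)[C:1]1=[C:5](C(F)(F)F)[CH2:2][N:7]=[N:6][CH2:3]1>>CC(C)[C:1]([C:5](C(F)(F)F)=[CH2:2])=[CH2:3].[N:7]#[N:6]`

`CC(=O)OC[C:1]1=[C:5](C(F)(F)F)[CH2:2][N:7]=[N:6][CH2:3]1>>CC(=O)OC[C:1]([C:5](C(F)(F)F)=[CH2:2])=[CH2:3].[N:7]#[N:6]`

The two reactions drawn here belong to one class: read from left to right, each is a retro-Diels-Alder loss of dinitrogen from a 3,6-dihydropyridazine to a diene.

One group separates the two structures: the isopropyl member carries an isopropyl group on C1, and the acetoxymethyl member carries an acetoxymethyl group there, a methylene linked through oxygen to an acetyl group. Each member is a six-membered ring of four carbons and two nitrogens. Going round the ring from the changed group, C1 is double-bonded to C5, which bears a trifluoromethyl group; C5 is joined to the methylene C2, C2 to N7, N7 by a double bond to N6, N6 to the methylene C3, and C3 back to C1.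

The drawing is the same for both reactions. The C2-N7 bond breaks and the C3-N6 bond breaks, and no bond forms between atoms that were not already joined. N6-N7 rises to a triple bond, C2-C5 rises to a double bond, C1-C3 rises to a double bond, and C1-C5 drops to a single bond.

The changed group stands on C1, which keeps both of its ring neighbours. It is therefore next to C3, where a bond to nitrogen breaks, while C5 lies between C1 and C2.

The products are dinitrogen and an open-chain diene, with two methylene ends at C2 and C3, the trifluoromethyl group on C5 and the changed group on C1.

Gaps of 1.0 kcal/mol or less are left uncalled; both members' barriers are counted from the reactant at its lowest located minimum; the energies in both media rest on the geometries optimised in the gas phase; the numbers compared are electronic energies at B3LYP-D3(BJ)/def2-SVP.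

For the isopropyl member the barrier in the gas phase is 10.7 kcal/mol, for the acetoxymethyl member it is 10.2 kcal/mol; with 0.5 kcal/mol between the two, the barriers are too close to call.

The isopropyl member comes to a barrier of 12.9 kcal/mol in a conductor-like polarizable continuum model of acetonitrile, the acetoxymethyl member to one of 11.4 kcal/mol; the gap is 1.5 kcal/mol, and the lower barrier is the acetoxymethyl member's.

Going from the gas phase to the conductor-like model of acetonitrile, the barrier of the isopropyl member moves by +2.2 kcal/mol, that of the acetoxymethyl member by +1.2 kcal/mol; the gap, the acetoxymethyl member's barrier less the isopropyl member's, goes from -0.5 kcal/mol to -1.5 kcal/mol: a move of 1.0 kcal/mol.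

Among 315 counted pairs that 253 reactions of the class form, the sizes of the moves have these medians: 1.9 kcal/mol for a barrier, 0.4 kcal/mol for a gap; for eight of ten gaps the move is 0.8 kcal/mol or less; of the 144 pairs whose gap is called in the gas phase, the order is kept in the conductor-like model of acetonitrile by 124, turned round by 1 and too close to call for 19; the count holds this pair too.

When a further pair of the class is taken up, the gap in the conductor-like model of acetonitrile is estimated as the gap in the gas phase, plus or minus 0.8 kcal/mol in eight cases of ten; the barriers themselves move at least twice as far: 1.9 kcal/mol in the median against 0.4 kcal/mol; none of these numbers says how accurate the continuum model is.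

For this pair the gap's move is 1.0 kcal/mol: beyond the 0.8 kcal/mol of eight in ten; in the gas phase the two are too close to call; in the conductor-like model of acetonitrile the acetoxymethyl member has the lower barrier.

How often such an estimate holds was counted on some computed cases of the class; for further cases it may hold less often.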